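`Fc1ccc([N:2]=[N+:7]=[N-:8])cc1.O=[N+]([O-])[CH:4]=[CH2:3]>>O=[N+]([O-])[C@@H:4]1[N:8]=[N:7][N:2](c2ccc(F)cc2)[CH2:3]1`

`N#Cc1ccc([N:2]=[N+:7]=[N-:8])cc1.O=[N+]([O-])[CH:4]=[CH2:3]>>N#Cc1ccc([N:2]2[N:7]=[N:8][C@H:4]([N+](=O)[O-])[CH2:3]2)cc1`

The two reactions drawn here belong to one class: read from left to right, each is a 1,3-dipolar cycloaddition of an azide to an alkene.

The single change between the two structures is the substituent on the aryl ring of the azide: the 4-fluorophenyl member carries a fluorine atom there, and the 4-cyanophenyl member carries a cyano group. The partner is the same molecule in both members, the alkene `[CH2:3]=[CH:4][N+](=O)[O-]`, with a terminal methylene carbon, C3, double-bonded to C4, which bears the nitro group. Each azide is a chain of three nitrogen atoms. N2 is bonded to the aryl ring, N7 in the middle bears the formal positive charge, and N8 at the end bears the formal negative charge. In both reactions two bonds form: N2-C3 joins the aryl-bearing nitrogen to the methylene carbon, and N8-C4 joins the terminal nitrogen to the nitro-bearing carbon. No bond breaks as drawn, and C3-C4 and N2-N7 each drop to a single bond. The changed group stands on the ring carbon para to the one bonded to N2. It is therefore on no atom of the new bonds and on no neighbour of one, with the aryl ring between it and the azide chain. Each product is a triazoline, a five-membered ring of three nitrogen atoms and two carbon atoms. In that ring, N2 keeps the aryl group and C4 keeps the nitro group.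

Two barriers that lie 1.0 kcal/mol or less apart count as too close to call; a barrier means, for both members, the height above the separated molecules; every barrier below is computed at B3LYP-D3(BJ)/def2-SVP in the gas phase; each structure is optimised at B3LYP-D3(BJ)/def2-SVP, and the harmonic frequencies are computed on it at the same level; to get the zero-point-corrected energy, the harmonic vibrations' zero-point energy is added to the electronic energy. In electronic energy, the 4-fluorophenyl member has a barrier of 10.1 kcal/mol and the 4-cyanophenyl member one of 11.4 kcal/mol; the gap is 1.3 kcal/mol, and the lower barrier is the 4-fluorophenyl member's. For the 4-fluorophenyl member the barrier in the zero-point-corrected energy is 11.3 kcal/mol, for the 4-cyanophenyl member it is 12.5 kcal/mol, a gap of 1.2 kcal/mol with the 4-fluorophenyl member as the lower. With the change of the kind of energy the 4-fluorophenyl member's barrier moves by +1.2 kcal/mol and the 4-cyanophenyl member's by +1.1 kcal/mol: the gap (the 4-cyanophenyl member's barrier less the 4-fluorophenyl member's) goes from +1.3 kcal/mol to +1.2 kcal/mol and so moves by 0.1 kcal/mol. Among 837 counted pairs that 758 reactions of the class form, a barrier's move has a median size of 1.2 kcal/mol, a gap's move one of 0.1 kcal/mol, and eight of ten gaps move by no more than 0.2 kcal/mol; taken over the 487 pairs whose gap is called in electronic energy: the same order in the zero-point-corrected energy in 466, the other order in none, too close to call in 21; this pair is among those counted. For a further pair of this class, take the gap in electronic energy as the estimate of the gap in the zero-point-corrected energy, usually to within 0.2 kcal/mol; a barrier by itself moves by 1.2 kcal/mol in the median, at least twice as far as a gap (0.1 kcal/mol); none of these numbers says how accurate the harmonic treatment is. This pair's own move of the gap, 0.1 kcal/mol, lies within the 0.2 kcal/mol that covers eight cases of ten; and the order stands: the lower barrier is the 4-fluorophenyl member's in electronic energy and in the zero-point-corrected energy.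

How often such an estimate holds was counted on some computed cases of the class; for further cases it may hold less often.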